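A: In `O=[N+]([O-])c1cccc([C@:3]2(C(F)(F)F)[CH2:7][C:2](=O)[O:1]2)c1>>O=[C:2]=[CH2:7].O=[N+]([O-])c1cccc([C:3](C(F)(F)F)=[O:1])c1`, C3 carries a trifluoromethyl group and an aryl ring with a nitro group at the meta position, and it belongs to a four-membered ring with O1, C2 and C7. C2 is the carbonyl carbon and C7 a methylene carbon.

B: Which bonds have to change on the way to the right-hand side?

A: C7-C3 breaks and O1-C2 breaks. C7-C2 rises to a double bond, and C3-O1 rises to a double bond.

B: What is the step called as drawn?

A: As drawn, from left to right, this step is a [2+2] cycloreversion of a beta-lactone to a ketene and a carbonyl compound.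

B: Where do the structures come from?

A: The saddle point and the minima on both sides were optimised at B3LYP-D3(BJ)/def2-SVP, and every other level is a single point on those structures.

B: Two questions stay open, then. How high is the barrier at that level, and what number does each other level give for the same saddle point?

A: What follows is electronic energy at B3LYP-D3(BJ)/def2-SVP in the gas phase wherever nothing else is named, with each barrier counted from the reactant at its lowest located minimum. Keeping the structures of the saddle point and of the minima on both sides as B3LYP-D3(BJ)/def2-SVP gave them, the barrier in electronic energy above the reactant at its lowest located minimum in the gas phase is 53.0 kcal/mol at B3LYP-D3(BJ)/def2-SVP, 53.0 kcal/mol at B3LYP/6-31G(d), 50.1 kcal/mol at B3LYP-D3(BJ)/def2-TZVP, 59.2 kcal/mol at M06-2X/6-31G(d), 59.0 kcal/mol at ωB97X-D/6-311+G(d,p) and 59.1 kcal/mol at ωB97X-D/def2-TZVP.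

B: Now the reaction energies. What does each level give for the two sides?

A: The step comes out with a reaction energy of 31.5 kcal/mol in electronic energy between the separate, relaxed molecules of the two sides at B3LYP-D3(BJ)/def2-SVP in the gas phase. The first two single points give a reaction energy of 26.8 kcal/mol in electronic energy between the separate, relaxed molecules of the two sides at B3LYP/6-31G(d)//B3LYP-D3(BJ)/def2-SVP in the gas phase and a reaction energy of 24.8 kcal/mol in electronic energy between the separate, relaxed molecules of the two sides at B3LYP-D3(BJ)/def2-TZVP//B3LYP-D3(BJ)/def2-SVP in the gas phase. Next stands a reaction energy of 37.1 kcal/mol in electronic energy between the separate, relaxed molecules of the two sides at M06-2X/6-31G(d)//B3LYP-D3(BJ)/def2-SVP in the gas phase. The remaining two give a reaction energy of 32.1 kcal/mol in electronic energy between the separate, relaxed molecules of the two sides at ωB97X-D/6-311+G(d,p)//B3LYP-D3(BJ)/def2-SVP in the gas phase and a reaction energy of 31.3 kcal/mol in electronic energy between the separate, relaxed molecules of the two sides at ωB97X-D/def2-TZVP//B3LYP-D3(BJ)/def2-SVP in the gas phase.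

B: Back to the barrier. Counted against the geometry's own level, what is the shift at each single point?

A: Start with the first one: in electronic energy in the gas phase, the change from B3LYP-D3(BJ)/def2-SVP to B3LYP/6-31G(d)//B3LYP-D3(BJ)/def2-SVP moves the barrier, counted from the reactant at its lowest located minimum, by 0.0 kcal/mol, which counts as about the same. Then, in electronic energy in the gas phase, the change from B3LYP-D3(BJ)/def2-SVP to B3LYP-D3(BJ)/def2-TZVP//B3LYP-D3(BJ)/def2-SVP lowers the barrier, counted from the reactant at its lowest located minimum, by 2.9 kcal/mol.

B: And the three remaining levels?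

A: In electronic energy in the gas phase, the change from B3LYP-D3(BJ)/def2-SVP to M06-2X/6-31G(d)//B3LYP-D3(BJ)/def2-SVP raises the barrier, counted from the reactant at its lowest located minimum, by 6.2 kcal/mol. For the next level, in electronic energy in the gas phase, the change from B3LYP-D3(BJ)/def2-SVP to ωB97X-D/6-311+G(d,p)//B3LYP-D3(BJ)/def2-SVP raises the barrier, counted from the reactant at its lowest located minimum, by 6.0 kcal/mol. Finally, in electronic energy in the gas phase, the change from B3LYP-D3(BJ)/def2-SVP to ωB97X-D/def2-TZVP//B3LYP-D3(BJ)/def2-SVP raises the barrier, counted from the reactant at its lowest located minimum, by 6.1 kcal/mol.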